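Start with what sits on the reacting atoms in `C=[C:5]([N:1]=[C:3]=O)[CH2:9]C>>C=[C:5]=[N:1][C:3](=O)[CH2:9]C`. Its class: steps of two public data sets, computed anew, in which bonds between the same elements form, break and change their order in the same pattern. On the left stands an open-chain molecule with three groups on C5: a terminal methylene joined by a double bond, an ethyl group joined through its methylene carbon C9, and the nitrogen N1 of an isocyanate group. N1 carries a double bond to C3, and C3 carries a double bond to oxygen, with no hydrogen on either atom. C9 bears two hydrogens and the methyl group of the ethyl chain. As drawn, C3 and C9 have no bond between them, and C5 and N1 stand on the short path that links them. The ethyl group is what changes place: C9-C5 breaks and C9-C3 forms, taking the ethyl group from C5 across N1 to C3. In the same step C5-N1 rises to a double bond and N1-C3 drops to a single bond. The hydrogens stay where they are, and the methyl group, the terminal methylene and the oxygen keep their partners. At the saddle point C5, N1, C3 and C9 form a ring of four atoms. What is new in `C=[C:5]=[N:1][C:3](=O)[CH2:9]C` is a ketenimine unit, with C5 doubly bonded to both the terminal methylene and N1, and an acyl group on N1, with C3 bearing the oxygen and the ethyl group. On geometries from B3LYP-D3(BJ)/def2-SVP throughout: electronic energies in the gas phase, with barriers from the minimum at the reactant end of the path. -0.4 kcal/mol: by so much this step's barrier moves from B3LYP/def2-SVP, 95.5 kcal/mol, to B3LYP-D3(BJ)/def2-SVP, 95.1 kcal/mol. Among the 135 steps of its class computed alike the median move is -0.6 kcal/mol; between -1.4 kcal/mol and +0.3 kcal/mol lie eight of ten: this step lies inside that span. For a next step of this class computed alike: add the class's median to the barrier at B3LYP/def2-SVP and allow for 0.9 kcal/mol: in eight of ten or more of these steps the sum lay that near the barrier at B3LYP-D3(BJ)/def2-SVP. For this step the sum is 94.9 kcal/mol and the barrier at B3LYP-D3(BJ)/def2-SVP 95.1 kcal/mol: 0.2 kcal/mol apart, within the allowance; with nothing added the two barriers lie 0.4 kcal/mol apart; this step is one of the 135 steps counted.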